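The forecaster had the structures and the bonds that change, and it had no number of the calculation. The reaction is drawn as `FC(c1cc2c(n[c:4](c3CC(Oc4c(-c23)cc(cc4)Cl)=O)[O-:7])cc1)(F)F.[CH3:5][Cl:1]>>c1cc2c(-c3c4cc(C(F)(F)F)ccc4n[c:4]([O:7][CH3:5])c3CC(=O)O2)cc1Cl.[Cl-:1]`. The step is a substitution of halide by an aryloxide.

What does the drawing show? The ring carbon C4 stands next to the ring nitrogen and bears O7, which carries the formal negative charge. The methyl carbon C5 bears Cl1. Between the two sides O7-C5 forms and C5-Cl1 breaks.

What should the barrier depend on? The forecaster pictured a backside attack of O7 on C5, with chloride leaving from the opposite side. It assumed that the attraction within the bound pair would have to be paid back. The forecaster reasoned that the anion would be a poor nucleophile, with its charge spread onto the ring nitrogen and through the fused rings. It argued that the trifluoromethyl group, the lactone carbonyl and the chloroaryl ring would withdraw further density. The forecaster inferred that the step would be close to thermoneutral and would lack a strong driving force. The forecaster then judged what the barrier should be.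

What should the bonds look like at the top? The forecaster reasoned that a weak nucleophile and near-balanced energetics would give a fairly central and slightly late transition state. It expected a stretched carbon-chlorine bond and a forming carbon-oxygen bond clearly above a normal ether length.

What is the barrier? Gas-phase free energy (Grimme's treatment of low modes, at 298 K and 1 atm) is meant, counted from the complex of both partners, if nothing else is said. Both energies and geometries were computed with a neural network potential named OrbMol v2. The calculation returns a barrier of 21.9 kcal/mol. The blind guess of 23.0 kcal/mol for the barrier came out 1.1 kcal/mol too high. The path was followed from a single starting conformer.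

How far have the bonds changed? GFN2-xTB yielded the Wiberg bond orders and the charges. The forming and the breaking bond show an O7-C5 bond order of 0.45 at the saddle point and a C5-Cl1 bond order of 0.41. The oxygen's bond to the ring shows a C4-O7 bond order of 1.37.

What of the charge on the two partners? The substrate has given up charge at the saddle point, and the chloromethane has taken up charge at the transition state.

How long are the bonds? For the bond to oxygen, the optimised structures give O7-C5 at 1.46 Å at the product end and O7-C5 at 1.89 Å at the saddle. The guess of 1.93 Å for O7-C5 was 0.04 Å too long. The bond to chlorine comes out with C5-Cl1 at 1.81 Å at the start of the path and C5-Cl1 at 2.36 Å in the transition state. The guess of 2.17 Å for C5-Cl1 ended up 0.19 Å too short. The potential was fitted to ωB97M-V in def2-TZVPD.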